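The groups are easy to place in `CC(C)/[CH:8]=[S+:3]/[O-:2].c1coc([C:1]#[CH:4])c1>>CC(C)[C@@H:8]1[S:3][O:2][CH:4]=[C:1]1c1ccco1`. C8 carries an isopropyl group and one hydrogen, and it is double-bonded to S3. S3 carries O2, and the drawing gives sulfur a formal plus charge and oxygen a formal minus charge. That makes a three-atom chain, C8, S3, O2, with a carbon at one end and an oxygen at the other. On the other partner the triple bond runs between C1 and C4. C4 is the terminal carbon and carries only a hydrogen. C1 carries the furan ring, joined through the ring carbon next to the furan oxygen. The two alkyne carbons differ. The furan comes through the drawing with its five ring atoms as they were, and it ends up as a substituent on the new ring.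

Now follow the ends of the chain. C8 has to reach one alkyne carbon and O2 the other, and the drawing says which: C8 bonds to C1, the carbon bearing the furan, and O2 bonds to C4, the terminal carbon. Going round the product ring, the atoms are C8, S3, O2, C4, C1 and back to C8, five atoms, with sulfur and oxygen bonded to each other in the ring. The double bond of the product lies between C4 and C1. C8 is now a saturated carbon with four different neighbours: the isopropyl group, hydrogen, S3 and C1. It is drawn as a stereocentre. Neither sulfur nor oxygen carries a formal charge in the product. At the saddle point the reacting atoms form a ring of five atoms. How high is the barrier to that ring?

No structure was relaxed in a solvent: each number there rests on single points at the gas-phase geometries and is set against the gas phase; energies are electronic, at B3LYP-D3(BJ)/def2-SVP, the barrier counted from the complex of the two partners; 0.5 kcal/mol or less counts as about the same. In the calculation the ring closure has a barrier of 18.0 kcal/mol in the gas phase. Acetonitrile raises the barrier by 1.4 kcal/mol in the conductor-like model and raises it by 0.9 kcal/mol in SMD. Toluene raises the barrier by 0.7 kcal/mol in the conductor-like model and raises it by 0.5 kcal/mol in SMD: the second counts as about the same as in the gas phase. Of the two solvents in the conductor-like model, acetonitrile gives the higher barrier, by 0.7 kcal/mol. The charges are IAO charges. The labelled atoms are C8, S3 and O2 of the three-atom chain and C1 and C4 of the alkyne: C8-C1 and O2-C4 form, C8-S3 drops to a single bond, and C1-C4 goes from a triple to a double bond. Signs aside, the labelled atoms bear 0.44 e less charge at the transition state than at the reactant end of the path. Of every 100 steps computed alike whose labelled atoms bear over 0.10 e less charge, signs aside, at the transition state, acetonitrile in the conductor-like model lowers the barrier in 31, leaves it about the same in 35 and raises it in 34: this step is one of the 34 with the higher barrier; in SMD acetonitrile raises this step's barrier. Oxidised sulfur needs a larger basis than def2-SVP. This step's gas-phase barrier is better taken from ωB97M-V/def2-TZVP, which on the same geometries gives 26.1 kcal/mol.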